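Groups at the reacting atoms, read straight off the drawing: `CC[C:1](=[CH2:9])[N-:2][N+:3]#[C:4]c1ccccc1>>CC[C:1]1=[N:2][N:3]=[C:4](c2ccccc2)[CH2:9]1`. C1 carries an ethyl group and is doubly bonded to C9, a methylene end with its two hydrogens. C1 is also bonded to N2, the nitrogen with the formal negative charge. N2 is bonded to N3, the nitrogen with the formal positive charge. N3 is triply bonded to C4, and C4 carries a phenyl group. N2 and N3 bear nothing beyond their neighbours in this chain, and C1 and C4 bear no hydrogen. The reactant is a neutral molecule overall, with its two formal charges side by side on the adjacent nitrogens. The product is a neutral five-membered ring with two adjacent nitrogens and no formal charges. It is an isomer of the reactant.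

As drawn, from left to right, this step is a 1,5-electrocyclisation of an N-vinyl nitrile imine.

Now the account of the bonds, walking along the chain C9, C1, N2, N3, C4. The two ends of that chain are C9 and C4, and they are the atoms that meet. C4-C9 forms, and this new bond closes the ring. It is the one bond that forms in the step, and none breaks. C1-C9 drops to a single bond. N2-C1 rises to a double bond. C4-N3 is drawn triple in the reactant and double in the product. N2-N3 is drawn single on both sides.

Now the substituents in the product. The ethyl group stays on C1, which is now the ring carbon doubly bonded to N2. The phenyl group stays on C4, which is now the ring carbon doubly bonded to N3. C9 keeps both hydrogens and becomes the ring methylene between C1 and C4. No hydrogen moves anywhere in the step, and the phenyl ring and the ethyl chain are drawn the same on both sides. Every change sits in the chain of the five labelled atoms.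

Counted from the minimum at the reactant end of the path, the energies are electronic, at B3LYP-D3(BJ)/def2-SVP in the gas phase; how far a bond has come is measured by the share made of its change in Wiberg bond order from end to end of the path. 17.2 kcal/mol is the barrier, -39.8 kcal/mol the reaction energy. The saddle point has C4-C9 at 2.40 Å (bond order 0.32). The forming bond has come 27% of its way at the saddle point; the 104 steps of its class computed alike show a median of 26%, eight of ten between 25% and 28%: this step lies at the upper edge of that span, within a point of its end. Of these steps the half with a reaction energy of -39.9 kcal/mol or under has its saddle points at a median of 26%, the other half at 27%: within a point of each other: in this class the two halves do not part; this step is of the less downhill half. Three classes, computed alike and ordered by their median reaction energies, each with that median and, behind it, the median of how far the bonds have come at its saddle points: this step's own class, 104 steps: -39.9 kcal/mol, 26%; 97 steps of the kind a [3,3]-sigmatropic rearrangement of an allylic imidate to an amide (the Overman type): -19.2 kcal/mol, 45%; 53 steps of the kind a [2+2] cycloreversion of a 4-alkylidene beta-lactone to two ketenes: +24.5 kcal/mol, 57%. In this step's class the bonds have come within 2 points of the class's median in eight of ten or more of the steps: so much to allow for on a next step of the class. On the same geometries the more reliable ωB97M-V/def2-TZVP gives this step a reaction energy of -51.2 kcal/mol. At ωB97M-V/def2-TZVP the median reaction energy for this step's class would be about -51 kcal/mol in place of -39.9 kcal/mol.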